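How high is the climb when this three-membered ring gives up its two nitrogen atoms?

Let us begin at the reactant end of the path and read the drawing slowly. The reaction as drawn is `N#CCC[C@:2]1([Cl:5])[N:6]=[N:1]1>>N#CCC[C:2][Cl:5].[N:6]#[N:1]`. On the left stands `N#CCC[C@:2]1([Cl:5])[N:6]=[N:1]1`. The molecule holds a ring of three atoms. The ring atoms are C2, N1 and N6. C2 is the only carbon of the ring, and it carries two further groups: the chlorine Cl5 and a chain of two methylene carbons that ends in a cyano group. The two ring nitrogens are joined to each other by a double bond as drawn, and each of them is joined to C2 by a single bond.

On the right there are two separate species. In `N#CCC[C:2][Cl:5]`, C2 holds Cl5 and the chain and nothing else. The other species, `[N:6]#[N:1]`, is N6 and N1 joined by a triple bond. Comparing the two sides, two bonds must break: C2-N6 and C2-N1. Both are ring bonds, so the ring opens and the pair of nitrogens leaves C2. N6-N1 is drawn double on the left and triple on the right. The chain with its cyano group is drawn alike on both sides.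

As drawn, from left to right, this step is a loss of dinitrogen from a diazirine to a carbene.

Heights and distances along the way come from the calculation, and two conventions apply to them. Energies are given in electronic energy at B3LYP-D3(BJ)/def2-SVP in the gas phase, unless something else is named, and a barrier is counted from the minimum at the reactant end of the path. Bond orders are Wiberg bond orders in the IAO basis and charges are IAO charges.

Now look at the ring bonds from C2 to N6 and N1. 2% into the stretch of the path in which the bonds change, the electronic energy at B3LYP-D3(BJ)/def2-SVP in the gas phase stands at 13.5 kcal/mol above the minimum at the reactant end of the path; C2-N6 is 1.50 Å long (bond order 0.94), C2-N1 is 1.63 Å long (0.87).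

Where does the transition state lie? The transition state lies at 36% of the stretch of the path in which the bonds change. How far have the two breaking bonds changed at that point? The two breaking bonds have made 41% of their change in bond order at the transition state, on average: by that measure (under 40% early, over 60% late) it is central; where it lies on the way, in per cent of the stretch, is another measure. How high does the transition state stand? The calculation finds a barrier in electronic energy above the minimum at the reactant end of the path at B3LYP-D3(BJ)/def2-SVP in the gas phase that comes to 33.4 kcal/mol. Beside that stands a barrier in electronic energy above the minimum at the reactant end of the path at ωB97M-V/def2-TZVP//B3LYP-D3(BJ)/def2-SVP in the gas phase that comes to 34.1 kcal/mol. The path runs in one stage.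

Now take C2-N6 and C2-N1 once more, on the product side of the transition state. 74% into the stretch of the path in which the bonds change, the electronic energy at B3LYP-D3(BJ)/def2-SVP in the gas phase stands at 22.4 kcal/mol above the minimum at the reactant end of the path; C2-N6 is 2.23 Å long (bond order 0.16), C2-N1 is 2.52 Å long (0.11). At 74% of that stretch the path is not yet at its end: the energy there lies 10.7 kcal/mol above the minimum at the product end of the path. The step as a whole carries an 11.7 kcal/mol reaction energy in electronic energy between the minima at the two ends of the path at B3LYP-D3(BJ)/def2-SVP in the gas phase.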